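As drawn, `Clc1ccc([C:5]#[N+:7][CH-:6][C:2](C2CC2)=[O:4])cc1>>Clc1ccc(-[c:5]2[o:4][c:2](C3CC3)[cH:6][n:7]2)cc1` makes one bond, C5-O4, and breaks none. The reactant is an open chain: C5 carries the chlorophenyl group and is drawn triple to N7, which bears the formal positive charge. N7 is joined to C6, which bears the formal negative charge, and C6 is joined to C2, which carries the cyclopropyl ring and the carbonyl oxygen O4. Closing C5-O4 ties the chain into a five-membered ring of C5, N7, C6, C2 and O4. In the drawn product C2-O4 drops to a single bond, C6-C2 gains double-bond character, and C5-N7 loses its triple bond. As drawn, from left to right, this step is a ring closure of a C-acyl nitrile ylide to an oxazole.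

The saddle point and the minima on both sides were optimised at B3LYP-D3(BJ)/def2-SVP in the gas phase; each other level is a single point on those geometries. How high is the barrier to this closure, and what does each of the other levels give for it? How far does each value lie from that of the optimisation level?

What follows is electronic energy at B3LYP-D3(BJ)/def2-SVP in the gas phase, with each barrier counted from the reactant at its lowest located minimum, wherever nothing else is named. The closure has a 1.0 kcal/mol barrier in electronic energy above the reactant at its lowest located minimum at B3LYP-D3(BJ)/def2-SVP in the gas phase. A first single point gives a 1.1 kcal/mol barrier in electronic energy above the reactant at its lowest located minimum at B3LYP/6-31G(d)//B3LYP-D3(BJ)/def2-SVP in the gas phase. The next one yields a 1.8 kcal/mol barrier in electronic energy above the reactant at its lowest located minimum at B3LYP/def2-SVP//B3LYP-D3(BJ)/def2-SVP in the gas phase. Turning to the range-separated functionals, the calculation arrives at a 1.1 kcal/mol barrier in electronic energy above the reactant at its lowest located minimum at ωB97X-D/6-311+G(d,p)//B3LYP-D3(BJ)/def2-SVP in the gas phase. With a change of basis set comes a 1.5 kcal/mol barrier in electronic energy above the reactant at its lowest located minimum at ωB97X-D/def2-TZVP//B3LYP-D3(BJ)/def2-SVP in the gas phase. The last level in the series gives a 0.6 kcal/mol barrier in electronic energy above the reactant at its lowest located minimum at ωB97M-V/def2-TZVP//B3LYP-D3(BJ)/def2-SVP in the gas phase.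

Now the step as a whole, product against reactant, taken in the same order. The closure has a -39.1 kcal/mol reaction energy in electronic energy between the reactant and the product, each at its lowest located minimum at B3LYP-D3(BJ)/def2-SVP in the gas phase. The first single point gives a -40.6 kcal/mol reaction energy in electronic energy between the reactant and the product, each at its lowest located minimum at B3LYP/6-31G(d)//B3LYP-D3(BJ)/def2-SVP in the gas phase. The next one yields a -38.4 kcal/mol reaction energy in electronic energy between the reactant and the product, each at its lowest located minimum at B3LYP/def2-SVP//B3LYP-D3(BJ)/def2-SVP in the gas phase. For the following pair of levels the calculation has a -44.5 kcal/mol reaction energy in electronic energy between the reactant and the product, each at its lowest located minimum at ωB97X-D/6-311+G(d,p)//B3LYP-D3(BJ)/def2-SVP in the gas phase, and then a -44.6 kcal/mol reaction energy in electronic energy between the reactant and the product, each at its lowest located minimum at ωB97X-D/def2-TZVP//B3LYP-D3(BJ)/def2-SVP in the gas phase. The series closes with a -47.4 kcal/mol reaction energy in electronic energy between the reactant and the product, each at its lowest located minimum at ωB97M-V/def2-TZVP//B3LYP-D3(BJ)/def2-SVP in the gas phase.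

What remains is the distance of each barrier from the one at the optimisation level, in the same order. To begin, going from B3LYP-D3(BJ)/def2-SVP to B3LYP/6-31G(d)//B3LYP-D3(BJ)/def2-SVP, in electronic energy in the gas phase, moves the barrier, counted from the reactant at its lowest located minimum, by 0.1 kcal/mol: the two values count as about the same. For the dispersion term on its own, at B3LYP-D3(BJ)/def2-SVP, in electronic energy, the D3(BJ) dispersion term moves the barrier, counted from the reactant at its lowest located minimum, by 0.8 kcal/mol: the two values count as about the same. Among the range-separated functionals, going from B3LYP-D3(BJ)/def2-SVP to ωB97X-D/6-311+G(d,p)//B3LYP-D3(BJ)/def2-SVP, in electronic energy in the gas phase, moves the barrier, counted from the reactant at its lowest located minimum, by 0.1 kcal/mol: the two values count as about the same. With the other basis set, going from B3LYP-D3(BJ)/def2-SVP to ωB97X-D/def2-TZVP//B3LYP-D3(BJ)/def2-SVP, in electronic energy in the gas phase, moves the barrier, counted from the reactant at its lowest located minimum, by 0.5 kcal/mol: the two values count as about the same. Finally, going from B3LYP-D3(BJ)/def2-SVP to ωB97M-V/def2-TZVP//B3LYP-D3(BJ)/def2-SVP, in electronic energy in the gas phase, moves the barrier, counted from the reactant at its lowest located minimum, by 0.4 kcal/mol: the two values count as about the same.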